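Forecaster's first thought on seeing `FC(F)(F)O[c:4]1[n:8][n:10][cH:11][n:3][n:5]1.[CH:2]#[CH:6]>>FC(F)(F)O[C@:4]12[N:8]=[N:10][C@H:11]([N:3]=[N:5]1)[CH:6]=[CH:2]2`: the ring should serve as the electron-poor diene across C4 and C11, and the alkyne should supply two carbons.

As drawn, from left to right, this step is a Diels-Alder reaction of an azine with an alkyne.

Partner A is `FC(F)(F)O[c:4]1[n:8][n:10][cH:11][n:3][n:5]1`, which bears N3, C4, N5, N8, N10 and C11, and partner B is `[CH:2]#[CH:6]`, which bears C2 and C6.

Reading the drawing first. The six-membered ring of partner A holds four nitrogens, N3, N5, N8 and N10, plus the two carbons C4 and C11. C4 bears the trifluoromethoxy group through its oxygen, and C11 bears a hydrogen. Two bonds form, C4-C2 and C11-C6, so C4 and C11 become the bridgeheads of a bicycle whose three bridges are N5-N3, N8-N10 and C2-C6. N5-N3 and N8-N10 each rise to a double bond, C4-N5, C4-N8, N3-C11 and N10-C11 each drop to a single bond, and the triple bond C2-C6 becomes a double bond.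

Now the forecast. The forecaster reasoned that the four ring nitrogens would make partner A a very electron-poor diene. It reasoned that the trifluoromethoxy group on C4 would pull electron density further and lower the acceptor orbital. It thought partner B an unactivated alkyne with a high-lying donor orbital, but was mistaken about that orbital, which in ethyne is low-lying. It judged that these effects would pull the barrier in opposite directions, and it guessed a figure above the encounter complex.

For the geometry, the forecaster reasoned that the group on C4 would hinder approach at that end. It thought the hydrogen-bearing C11 would be the more accessible and more reactive end. The forecaster expected the two forming bonds to be unequal at the transition state, with C11-C6 the shorter and C4-C2 the longer. It judged both distances long next to the final single bonds. It expected a strongly exothermic step too, and it concluded that the transition state would resemble the reactants and count as early.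

Now the calculation. The saddle point carries a single imaginary frequency of 528i cm-1, and the path runs in one stage. Of the stretching of the two forming bonds in the imaginary mode, C4-C2 makes up 49%, and of the stretching of the two forming bonds in the imaginary mode, C11-C6 makes up 51%.

At the substituted carbon, the optimised structure has a C4-C2 distance of 2.19 Å at the transition state; the forecast of 2.32 Å for C4-C2 came out 0.13 Å too long, which counts as a hit. On the hydrogen-bearing side, the same structure has a C11-C6 distance of 2.13 Å; the forecast of 2.22 Å for C11-C6 came out 0.09 Å too long, which counts as a hit. Side by side, C11-C6 at the transition state, 2.13 Å, is shorter than C4-C2, 2.19 Å. The path closes with a C4-C2 distance of 1.49 Å at the product end of the path and a C11-C6 distance of 1.49 Å.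

Energies next, starting with the cost of bending each molecule. Unless something else is named, barriers are counted from the complex of the two partners and given in electronic energy with zero-point energy, in the gas phase, at ωB97M-V/def2-TZVP//B3LYP-D3(BJ)/def2-SVP. The electronic distortion energy of partner A at B3LYP-D3(BJ)/def2-SVP in the gas phase, 20.2 kcal/mol, is larger than that of partner B, 8.6 kcal/mol.

Then the question of the functional, with the complex as the zero. With the saddle point and the minima on both sides kept as optimised at B3LYP-D3(BJ)/def2-SVP, the barrier in electronic energy with zero-point energy above the complex of the two partners in the gas phase comes to 19.7 kcal/mol at B3LYP-D3(BJ)/def2-SVP, 21.2 kcal/mol at B3LYP-D3(BJ)/def2-TZVP, 21.7 kcal/mol at M06-2X/def2-TZVP, 23.5 kcal/mol at ωB97X-D/6-311+G(d,p) and 22.1 kcal/mol at ωB97M-V/def2-TZVP. The blind forecast of 21.0 kcal/mol for the barrier in electronic energy with zero-point energy above the complex of the two partners at ωB97M-V/def2-TZVP//B3LYP-D3(BJ)/def2-SVP in the gas phase came out 1.1 kcal/mol too low, which counts as a hit.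

Over the whole step, the computed path has a reaction energy of -32.2 kcal/mol between the minima at the two ends of the path, in electronic energy with zero-point energy at ωB97M-V/def2-TZVP//B3LYP-D3(BJ)/def2-SVP in the gas phase.

On the frontier orbitals, the gap from the HOMO of partner A to the LUMO of partner B at B3LYP-D3(BJ)/def2-SVP, 8.1 eV, is larger than the gap from the HOMO of partner B to the LUMO of partner A at B3LYP-D3(BJ)/def2-SVP, 4.4 eV.

Last come the electrons and the bonds. Bond orders are Wiberg bond orders in the IAO basis and charges are IAO charges, at B3LYP-D3(BJ)/def2-SVP. Partner A has taken up 0.10 e of charge at the transition state, and partner B has given up 0.10 e of charge at the transition state.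

At the saddle point the new bonds stand at a bond order of 0.30 for C4-C2 at the transition state and a bond order of 0.34 for C11-C6. Within the bridges, the calculation has a bond order of 1.60 for N5-N3 and a bond order of 1.58 for N8-N10, with a bond order of 2.55 for C2-C6 in the two-carbon unit. Two of the ring's carbon-nitrogen bonds show a bond order of 1.22 for C4-N5 and a bond order of 1.24 for N3-C11.

C4-C2 has covered 30% of the way to its product bond order, and C11-C6 has covered 33% of the way to its product bond order. C11-C6 and C4-C2 are about equally far along at the transition state. The two forming bonds have made 31% of their change in bond order on average at the transition state. The blind forecast that the transition state would be early holds: the transition state is early.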